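`C[CH:8]=[C:9]=O.CC[CH:4]=[O:1]`

On the ketene `C[CH:8]=[C:9]=O`, the carbon C8 carries a methyl group and one hydrogen, and its neighbour C9 carries a doubly bonded oxygen and nothing else. On the aldehyde partner, the carbonyl carbon C4 carries one hydrogen and one group, and its doubly bonded oxygen is O1; in the ethyl member that partner is `CC[CH:4]=[O:1]`. The ketene is the same in all five members, and the aldehyde changes only in the group on C4.

The reaction joins the two molecules across one double bond of each. C8-C4 forms and C9-O1 forms; C8-C9 drops to a single bond and C4-O1 drops to a single bond. For the ethyl member the whole change is written `C[CH:8]=[C:9]=O.CC[CH:4]=[O:1]>>CC[C@@H:4]1[C@H:8](C)[C:9](=O)[O:1]1`. The product of that member, `CC[C@H:4]1[O:1][C:9](=O)[C@H:8]1C`, holds a four-membered lactone ring of three carbons and one oxygen. No hydrogen moves, and every atom of both molecules ends up in the one product. In the product the methyl group and the varied group stand on neighbouring ring atoms, C8 and C4.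

The varied group stands on C4, the atom that takes up the new bond from C8, and C4 is itself bonded to O1, the atom that takes up the new bond from C9. In every member the atom of the group that touches C4 is a carbon. Three groups hold carbon and hydrogen alone: that carbon bears one methyl group in the ethyl member, two in the isopropyl member and three in the tert-butyl member. Two groups hold another element: that carbon bears a methoxy group and two hydrogens in the methoxymethyl member, and three fluorines and no hydrogen in the trifluoromethyl member. The members therefore form two families as drawn: a hydrocarbon family that differs in branching at the carbon next to C4, and a family with oxygen or fluorine on that carbon.

Three questions arise from these drawings. How high is the barrier for each group on C4? Which quantity changes along with it from member to member? And what do the two new bonds look like at the transition state?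

The first question needs an energy scale. Barriers are counted from the separated molecules; unless something else is named they are given in electronic energy, in the gas phase, at ωB97M-V/def2-TZVP//B3LYP-D3(BJ)/def2-SVP. Setting one member of each family side by side, the barrier in electronic energy above the separated molecules at ωB97M-V/def2-TZVP//B3LYP-D3(BJ)/def2-SVP in the gas phase for the trifluoromethyl member, 17.7 kcal/mol, is lower than that for the ethyl member, 23.8 kcal/mol. The methoxymethyl member and the isopropyl member make the next pair: the barrier in electronic energy above the separated molecules at ωB97M-V/def2-TZVP//B3LYP-D3(BJ)/def2-SVP in the gas phase for the methoxymethyl member, 22.8 kcal/mol, and that for the isopropyl member, 23.1 kcal/mol, are about the same. For the tert-butyl group the calculation arrives at a barrier of 24.3 kcal/mol in electronic energy above the separated molecules at ωB97M-V/def2-TZVP//B3LYP-D3(BJ)/def2-SVP in the gas phase for the tert-butyl member. The series as a whole covers a range of 6.6 kcal/mol between the lowest and the highest value of the barrier in electronic energy above the separated molecules at ωB97M-V/def2-TZVP//B3LYP-D3(BJ)/def2-SVP in the gas phase in the series.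

The first candidate to set beside these barriers is the energy of the whole ring closure, from the two separated molecules to the product. In rising order of the reaction energy in electronic energy between the separate, relaxed molecules of the two sides at ωB97M-V/def2-TZVP//B3LYP-D3(BJ)/def2-SVP in the gas phase: the trifluoromethyl member, -40.0 kcal/mol; the methoxymethyl member, -36.2 kcal/mol; the isopropyl member, -34.1 kcal/mol, and the ethyl member, -33.6 kcal/mol, about the same; the tert-butyl member, -31.3 kcal/mol. Does the reaction energy go along with the barrier here? Among the five members, in every pair that differs in both, the lower barrier in electronic energy above the separated molecules at ωB97M-V/def2-TZVP//B3LYP-D3(BJ)/def2-SVP in the gas phase goes with the lower reaction energy between the separate, relaxed molecules of the two sides. The next question concerns the structures at the transition state. Charges are IAO charges and bond orders are Wiberg bond orders in the IAO basis, at B3LYP-D3(BJ)/def2-SVP. On the position along the path, the transition state is early in all five members.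

Which distances do the two new bonds show there? The optimised structures have C8-C4 at 2.34 Å and C9-O1 at 1.77 Å at the transition state of the ethyl member and C8-C4 at 1.99 Å and C9-O1 at 2.17 Å at the transition state of the trifluoromethyl member. C8-C4 is further along than C9-O1 at the transition state of the trifluoromethyl member. The other three saddle points have C8-C4 at 2.34 Å and C9-O1 at 1.78 Å at the transition state of the methoxymethyl member, C8-C4 at 2.32 Å and C9-O1 at 1.79 Å at the transition state of the isopropyl member and C8-C4 at 2.29 Å and C9-O1 at 1.82 Å at the transition state of the tert-butyl member.

How evenly do the two bonds change? Here the calculation assigns a synchronicity of 0.84 at the transition state of the ethyl member and a synchronicity of 0.62 at the transition state of the trifluoromethyl member. The other three structures come with a synchronicity of 0.85 at the transition state of the methoxymethyl member, a synchronicity of 0.87 at the transition state of the isopropyl member and a synchronicity of 0.90 at the transition state of the tert-butyl member. How far have the new bonds come in bond order? On average the two forming bonds stand at 36% of their change in bond order at the transition state of the ethyl member, and on average the two forming bonds stand at 32% of their change in bond order at the transition state of the trifluoromethyl member.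

The last quantity is charge, taken atom by atom at the reacting centres. The ketene carbon that bears the oxygen comes into view here: in rising order of the charge on C9 at the transition state: the ethyl member, 0.44 e, and the methoxymethyl member, 0.44 e, and the isopropyl member, 0.45 e, and the tert-butyl member, 0.46 e, about the same; the trifluoromethyl member, 0.52 e. For the aldehyde oxygen, one member of each family can again stand side by side: the calculation has -0.40 e on O1 at the transition state of the ethyl member and -0.53 e on O1 at the transition state of the trifluoromethyl member. The carbon that bears the varied group comes next, with 0.24 e on C4 at the transition state of the ethyl member and 0.18 e on C4 at the transition state of the trifluoromethyl member. The other three members carry 0.22 e on C4 at the transition state of the methoxymethyl member, 0.24 e on C4 at the transition state of the isopropyl member and 0.25 e on C4 at the transition state of the tert-butyl member. Does the charge on C4 at the transition state go along with the barrier? Among the five members, in every pair that differs in both, the lower barrier in electronic energy above the separated molecules at ωB97M-V/def2-TZVP//B3LYP-D3(BJ)/def2-SVP in the gas phase goes with the less positive charge on C4 at the transition state; in one further pair the barrier differs though that charge does not.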